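The reactant `COC(OC)[C:8]#[N+:5][N-:2][C:7](OC)=[O:3]` carries a dimethoxymethyl group on C8 and, on C7, a methoxy group beside the carbonyl oxygen O3; the product is `COC(OC)[c:8]1[o:3][c:7](OC)[n:2][n:5]1`.

As drawn, from left to right, this step is a ring closure of an N-acyl nitrile imine to a 1,3,4-oxadiazole.

The ring closes through the carbonyl oxygen of the alkoxycarbonyl group on nitrogen, not through that group's alkoxy oxygen.

What is each molecule? The reactant is an open chain that runs from C8 through N5 and N2 to C7, with O3 double-bonded to C7 at its end. It has a triple bond between C8 and N5, a positive formal charge on N5 and a negative formal charge on N2. The product is a five-membered ring of two carbons, two nitrogens and one oxygen, and it has no formal charges.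

Which connections are new, and which are gone? C8-O3 forms and joins the two ends of the chain. No connection between two atoms is lost.

What becomes of the multiple bonds at the reacting atoms? Written with localised double bonds in the ring, the product has a single bond at C7-O3, which drops to a single bond from the carbonyl double bond. N2-C7, a single bond in the reactant, rises to a double bond. C8-N5, drawn triple in the reactant, is drawn double in the product.

Reaction energies are differences between the reactant and the product, each at its lowest located minimum; only the level of the energy changes: the geometries are those of B3LYP-D3(BJ)/def2-SVP; electronic energies in the gas phase are used throughout.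

The reaction energy of this step is -21.9 kcal/mol at B3LYP/def2-SVP, -22.6 kcal/mol at B3LYP-D3(BJ)/def2-SVP: a shift of -0.7 kcal/mol.

Over 134 counted steps of this class, the median shift is -0.9 kcal/mol and eight of ten fall between -1.0 kcal/mol and -0.5 kcal/mol; this step is among those counted and lies inside that span.

As to a further step of the class, the class's rule gives its reaction energy at B3LYP-D3(BJ)/def2-SVP as the one at B3LYP/def2-SVP less 0.9 kcal/mol, usually to within 0.4 kcal/mol (how far the span above reaches from its median); what the margin covers is the shift's spread among the counted steps, not the error of either level.

Worked on this step, -21.9 kcal/mol less 0.9 kcal/mol makes -22.8 kcal/mol, where B3LYP-D3(BJ)/def2-SVP gives -22.6 kcal/mol; the difference, 0.2 kcal/mol, is inside the margin.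

How often such an estimate holds was counted on some computed cases of the class; for further cases it may hold less often.

B3LYP-D3(BJ)/def2-SVP puts this step's reaction energy too high: on the same geometries ωB97M-V/def2-TZVP gives -31.4 kcal/mol.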